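`C[Si](C)(C)O[CH2:7][C:8][N:3](C)C`

You have one bond to make, H7-C8, and one bond to break, H7-C7, in this reaction: `C[Si](C)(C)O[CH2:7][C:8][N:3](C)C>>C[Si](C)(C)O/[CH:7]=[CH:8]\[N:3](C)C`. As drawn, from left to right, this step is a 1,2-shift of hydrogen in a singlet carbene. Start on the left of the arrow. What is the reactant? It is a chain of two carbons, C7 and C8, with an oxygen on one end and a nitrogen on the other. C7 has four neighbours: H7, a second hydrogen, C8 and the oxygen. That oxygen leads on to a silicon carrying three methyl groups, a trimethylsilyl group. And C8? Count its bonds and you find two, one to C7 and one to N3. This is the carbene carbon, and as drawn it bears no hydrogen of its own. N3 carries two methyl groups as well as C8, a dimethylamino group on the carbene carbon. Where does H7 begin and where does it end? It begins on C7 and ends on C8, and these two carbons are directly bonded. What is new in the product? The H7-C8 bond is there, and C7-C8 rises to a double bond. C7 now bears the oxygen and one hydrogen, while C8 bears N3 and the former H7. The drawing places the oxygen and N3 cis across that double bond. The trimethylsilyl group and the two methyl groups on N3 are the same on both sides of the arrow. Geometries from B3LYP-D3(BJ)/def2-SVP; on them electronic energies in the gas phase, barriers from the reactant at its lowest located minimum. Between B3LYP/def2-SVP and B3LYP-D3(BJ)/def2-SVP this step's barrier moves by +2.4 kcal/mol: from 20.3 kcal/mol to 22.7 kcal/mol. The class's own record, 117 steps computed alike: a median move of +0.3 kcal/mol, eight of ten from 0.0 kcal/mol to +1.3 kcal/mol: this step lies over the upper end of that span. Between B3LYP/def2-SVP and B3LYP-D3(BJ)/def2-SVP the class's median move is small, +0.3 kcal/mol: on a next step of this class computed alike it is the allowance that counts: 1.0 kcal/mol around the barrier at B3LYP/def2-SVP with the median added, as in eight of ten or more of these steps. On this step itself 20.3 kcal/mol with the median added gives 20.6 kcal/mol, 2.1 kcal/mol from the 22.7 kcal/mol at B3LYP-D3(BJ)/def2-SVP: outside that allowance; with nothing added the two barriers lie 2.4 kcal/mol apart; this step is one of the 117 steps counted.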